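Which bonds change in the step `O=[C:6]1[CH:5]=[CH:9][C@@H:2]1O>>O=[C:6]=[CH:5]/[CH:9]=[CH:2]/O`, and how high is its barrier? The ring of atoms in which the bonds change is drawn in `O=[C:6]1[CH:5]=[CH:9][C@@H:2]1O`: four carbons in the sequence C2, C6, C5, C9. In this step a carbon-carbon bond breaks, two carbon-carbon single bonds become double bonds and a carbon-carbon double bond becomes a single bond; the steps of its class, steps that start from one molecule, taken from a public data set and computed anew, all share this pattern of bonds between the same elements. Membership goes by the changing bonds and by which of them share an atom, not by what else the molecule bears; the largest member has 10 non-hydrogen atoms. The reactant is a cyclobutenone. C6 is the carbonyl carbon, double-bonded to its oxygen; C5 and C9 each bear one hydrogen and are joined by the ring's double bond; C2 is the saturated ring carbon, a stereocentre bearing a hydroxyl group and one hydrogen, bonded to C6 and to C9. The bond that breaks is C2-C6, the single bond between the carbon bearing the hydroxyl group and the carbonyl carbon. C2-C9 rises to a double bond, C9-C5 drops to a single bond, and C6-C5 rises to a double bond. At the saddle point the reacting atoms C2, C5, C6 and C9 form a ring of four atoms. The product `O=[C:6]=[CH:5]/[CH:9]=[CH:2]/O` is an open chain, a ketene at the C6 end and an enol at the C2 end: C6 now bears only its oxygen and C5, and C2 bears the hydroxyl group and one hydrogen on a new double bond drawn with E geometry. B3LYP-D3(BJ)/def2-SVP for energies, geometries and harmonic frequencies alike, an ideal gas at 298.15 K and 1 atm; in this class one molecule passes through the saddle point, and barriers count from the minimum at the reactant end of the path. Zero-point energy, thermal enthalpy and entropy all change on the way up; the first two changes, and minus the temperature times the third, make the electronic barrier a free energy of activation. In electronic energy the barrier is 20.1 kcal/mol, in free energy 18.5 kcal/mol: this step's correction comes to -1.6 kcal/mol. 35 steps of the class are counted: their median correction is -1.6 kcal/mol, and four of five run from -2.6 kcal/mol to -1.0 kcal/mol; this step's correction lies inside that range. The rule to carry over: electronic barrier less 1.6 kcal/mol gives the barrier in free energy, within 1.0 kcal/mol for at least four in five counted steps. On this step the rule predicts 18.5 kcal/mol, the calculation finds 18.5 kcal/mol, 0.0 kcal/mol away, inside the margin.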